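The bonds to be made and broken can be read off the labelled atoms of `O=[C:9]=[C:5](Cl)Cl.FC(F)(F)[C:3]#[CH:6]>>O=[C:9]1[C:5](Cl)(Cl)[CH:6]=[C:3]1C(F)(F)F`. As drawn, from left to right, this step is a [2+2] cycloaddition of a ketene with an alkyne to a cyclobutenone. Two new bonds have to be made, C5-C6 and C9-C3, and no atom leaves its partner outright. On the left stand two molecules. The ketene `O=[C:9]=[C:5](Cl)Cl` has oxygen, C9 and C5 in a row, joined by two double bonds, and C5 carries two chlorine atoms. The alkyne `[CH:6]#[C:3]C(F)(F)F` has a triple bond between C3 and C6; C3 carries the trifluoromethyl group and C6 carries a hydrogen. On the right stands one molecule, the cyclobutenone `O=[C:9]1[C:3](C(F)(F)F)=[CH:6][C:5]1(Cl)Cl`, whose ring has four carbons, running C9, C5, C6, C3 and back to C9. In this ring C5-C9 drops to a single bond and C3-C6 drops to a double bond. The carbonyl carbon C9 has the carbon bearing the trifluoromethyl group, C3, as its new neighbour. The carbon with the two chlorine atoms, C5, has the carbon bearing the hydrogen, C6, as its new neighbour. The comparison is of electronic energies in the gas phase; by reaction energy is meant the difference between the separate, relaxed molecules of the two sides; only the level of the energy changes: the geometries are those of B3LYP-D3(BJ)/def2-SVP. This step's reaction energy is -58.2 kcal/mol at B3LYP-D3(BJ)/def2-SVP and -55.8 kcal/mol at ωB97M-V/def2-TZVP, a shift of +2.4 kcal/mol. Among the 76 steps counted for this class, the median shift is +2.2 kcal/mol, with eight of ten between +0.3 kcal/mol and +3.5 kcal/mol; this step, one of those counted, lies inside that span. For a further step in this class, the estimate of the reaction energy at ωB97M-V/def2-TZVP is the value at B3LYP-D3(BJ)/def2-SVP plus 2.2 kcal/mol; the margin is 1.9 kcal/mol, that span's farthest reach from its median; such a margin covers the move from one level to the other and says nothing of the error left at the second. Worked on this step, -58.2 kcal/mol plus 2.2 kcal/mol makes -56.0 kcal/mol, against -55.8 kcal/mol at ωB97M-V/def2-TZVP; 0.2 kcal/mol apart, inside the margin.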